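Which bonds are made and broken in `CC[CH:5]=[N+:9]=[N-:6].CCO[C:8]#[CH:1]>>CCO[C:8]1=[CH:1][C@H:5](CC)[N:9]=[N:6]1`, and how does the computed barrier of this step stand within its class?

The step drawn here, read from left to right, is a 1,3-dipolar cycloaddition of a diazo compound to an alkyne.

C5-C1 and N6-C8 are the two bonds to be made. No bond is broken outright: C5-N9 drops to a single bond, and C1-C8, a triple bond in the alkyne, drops to a double bond. In the diazo compound, C5 carries one hydrogen and an ethyl group and is double-bonded to N9; N9 bears the formal positive charge and the end atom N6 the formal negative charge. In the alkyne, C1 carries one hydrogen, and C8 carries an ethoxy group through its oxygen. The product is a five-membered ring of the atoms C8, C1, C5, N9 and N6, uncharged as drawn, in which C5 is a stereocentre of one drawn configuration.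

A solvent model enters by single points alone, on the geometries optimised in the gas phase; as its zero a barrier has the separated molecules; every barrier here is an electronic energy at B3LYP-D3(BJ)/def2-SVP. This step's barrier is 12.6 kcal/mol in a conductor-like polarizable continuum model of acetonitrile and 11.5 kcal/mol in the SMD (solvation model based on density) continuum model of acetonitrile, a shift of -1.1 kcal/mol with the change of model. Taking the 520 counted steps of the class together, the barrier shifts by a median of -0.8 kcal/mol, in eight of ten steps by -1.3 kcal/mol to -0.2 kcal/mol; this step, itself counted, lies within that span. If a further step of this class is in question, the class's rule gives that step's barrier in the SMD model of acetonitrile as the one in the conductor-like model of acetonitrile less 0.8 kcal/mol, plus or minus 0.6 kcal/mol, the span's greatest distance from the median; the margin is as wide as the shift scatters in the class and says nothing of a model's accuracy; with 0.6 kcal/mol of margin on 0.8 kcal/mol, eight cases of ten share the sign of the shift, while its size runs from -1.3 kcal/mol to -0.2 kcal/mol. Worked through for this step, 12.6 kcal/mol less 0.8 kcal/mol equals 11.8 kcal/mol, while the SMD model of acetonitrile gives 11.5 kcal/mol; the two lie 0.3 kcal/mol apart, inside the margin; without the 0.8 kcal/mol of the rule the gap is 1.1 kcal/mol.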